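A: Here is the step as drawn: `NCC(=O)N1Cc2ccccc2C[C@H]1C(=O)NC[C@](OCC(F)(F)F)([O-:7])[NH+:4]1CCCC1.c1cc[nH:6][c:1](=[O:10])c1>>NCC(=O)N1Cc2ccccc2C[C@H]1C(=O)NC[C@](OCC(F)(F)F)([OH:7])[N:4]1CCCC1.c1cc[n:6][c:1]([OH:10])c1`. In the substrate one carbon bears O7, with a negative formal charge, and N4, with a positive formal charge and H4 on it. The same carbon carries the trifluoroethoxy group, and a methylene group joins it to an amide nitrogen. The amine ring on that carbon has five atoms. In the pyridone, H6 sits on N6, and next to N6 stands C1, which carries O10 as a double-bonded oxygen.

B: Which bonds have to change to reach the right-hand side?

A: O7-H6 and H4-O10 form, N4-H4 and N6-H6 break, and O10-C1 becomes single. The drawing shows a proton relay via 2-pyridone which converts a zwitterionic tetrahedral adduct into the neutral one.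

B: In the products, then, the former H6 sits on O7, the former H4 sits on O10, and the ring of the pyridone carries a hydroxyl group. The formal charges on O7 and N4 are gone. Four bonds to hydrogen are involved. What does the saddle point look like? Which of the breaking bonds is the longer there, and which of the forming ones?

A: N6-H6 at the saddle, 1.37 Å, is longer than N4-H4, 1.10 Å, and H4-O10 in the transition structure, 1.50 Å, is longer than O7-H6, 1.13 Å.

B: How long are the two breaking bonds in the reactants, for comparison?

A: The optimised structure shows N4-H4 measuring 1.04 Å at the path's start and N6-H6 measuring 1.06 Å at the start of the path.

B: And the two forming bonds in the products?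

A: Those come out as O7-H6 measuring 0.99 Å at the end of the path and H4-O10 measuring 1.00 Å at the product end.

B: Lengths are one measure, and bond orders are another. The bond orders are Wiberg's, from GFN2-xTB. What surrounds H6 at the saddle point?

A: The computation returns an O7-H6 bond order of 0.53 at the saddle point beside an N6-H6 bond order of 0.34.

B: And around H4?

A: Here the computed values are an N4-H4 bond order of 0.69 and an H4-O10 bond order of 0.19. The carbon-oxygen bond of the pyridone shows an O10-C1 bond order of 1.38.

B: How large is the barrier?

A: Barriers start from the path's first minimum, in gas-phase free energy (298 K and 1 atm, low modes treated after Grimme), unless noted; in that minimum the molecules form one complex. The source of geometries and energies is the neural network potential OrbMol v2. For this proton exchange the calculation arrives at a barrier that comes to 1.2 kcal/mol. A single initial conformer underlies the barrier.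

B: And where does the step finish?

A: The step comes out with a -1.9 kcal/mol reaction energy between the minima at either end, with the products together as one complex. The potential imitates ωB97M-V with def2-TZVPD. To match DFT on steps of this kind, the energy of the saddle point was lowered by three tenths of a kcal/mol.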